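The question: how high is the barrier of the step below, and what does each further level of theory give for it? In `Cl[C:9](/[CH:5]=[CH:6]\[CH3:3])=[CH:1]\c1ccccc1>>Cl/[C:9](=[CH:5]/[CH:6]=[CH2:3])[CH2:1]c1ccccc1`, a chlorine atom sits on C9 and a phenyl group sits on C1, and in the reactant these two carbons are joined by a double bond. From C9 the chain runs through C5 and C6 to C3, a methyl carbon that carries the hydrogen named H3. C3 and C1 are the two ends of this chain of five carbons, and the phenyl group stands on the end that receives the hydrogen. The step drawn here, read from left to right, is a [1,5]-sigmatropic hydrogen shift. As drawn, H3-C3 breaks and H3-C1 forms. Along the chain, C3-C6 rises to a double bond and C5-C9 rises to a double bond, whereas C6-C5 drops to a single bond and C9-C1 drops to a single bond. The chlorine stays on C9 and the phenyl group stays on C1.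

The saddle point and the minima on both sides were optimised at B3LYP-D3(BJ)/def2-SVP, and each further level is a single point on those structures. Two questions are open. How high is the saddle point at the level of the optimisation, and what separates reactant from product there? What does each further level give, and by how much does its barrier differ?

What follows is electronic energy at B3LYP-D3(BJ)/def2-SVP in the gas phase, with each barrier counted from the reactant at its lowest located minimum, wherever nothing else is named. The calculation finds a barrier that comes to 35.5 kcal/mol in electronic energy above the reactant at its lowest located minimum at B3LYP-D3(BJ)/def2-SVP in the gas phase. The step also has a 1.4 kcal/mol reaction energy in electronic energy between the reactant and the product, each at its lowest located minimum at B3LYP-D3(BJ)/def2-SVP in the gas phase.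

The first single point keeps the functional and changes the basis set. This calculation yields a barrier that comes to 36.4 kcal/mol in electronic energy above the reactant at its lowest located minimum at B3LYP-D3(BJ)/def2-TZVP//B3LYP-D3(BJ)/def2-SVP in the gas phase. Beside it stands a 0.6 kcal/mol reaction energy in electronic energy between the reactant and the product, each at its lowest located minimum at B3LYP-D3(BJ)/def2-TZVP//B3LYP-D3(BJ)/def2-SVP in the gas phase. With B3LYP-D3(BJ)/def2-SVP as the reference, B3LYP-D3(BJ)/def2-TZVP//B3LYP-D3(BJ)/def2-SVP moves the barrier, counted from the reactant at its lowest located minimum, by no more than 0.9 kcal/mol, in electronic energy in the gas phase: the two values count as about the same.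

The second single point changes the functional and returns to the basis set of the optimisation. Here the saddle point lies at a barrier that comes to 33.6 kcal/mol in electronic energy above the reactant at its lowest located minimum at PBE0-D3(BJ)/def2-SVP//B3LYP-D3(BJ)/def2-SVP in the gas phase. The two minima are separated by a 1.5 kcal/mol reaction energy in electronic energy between the reactant and the product, each at its lowest located minimum at PBE0-D3(BJ)/def2-SVP//B3LYP-D3(BJ)/def2-SVP in the gas phase. With B3LYP-D3(BJ)/def2-SVP as the reference, PBE0-D3(BJ)/def2-SVP//B3LYP-D3(BJ)/def2-SVP gives a barrier, counted from the reactant at its lowest located minimum, that is 1.9 kcal/mol lower, in electronic energy in the gas phase.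

The third single point pairs this second functional with the other basis set. The computed step now has a barrier that comes to 34.1 kcal/mol in electronic energy above the reactant at its lowest located minimum at PBE0-D3(BJ)/def2-TZVP//B3LYP-D3(BJ)/def2-SVP in the gas phase. Alongside comes a 0.7 kcal/mol reaction energy in electronic energy between the reactant and the product, each at its lowest located minimum at PBE0-D3(BJ)/def2-TZVP//B3LYP-D3(BJ)/def2-SVP in the gas phase. With B3LYP-D3(BJ)/def2-SVP as the reference, PBE0-D3(BJ)/def2-TZVP//B3LYP-D3(BJ)/def2-SVP gives a barrier, counted from the reactant at its lowest located minimum, that is 1.4 kcal/mol lower, in electronic energy in the gas phase.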